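Bonds to make and break in `[H]/[N:2]=[CH:7]/[C:5](C)=[CH:8]\C.O[CH3:9]>>C[CH:8](/[C:5](C)=[CH:7]\[NH2:2])[CH2:9]O`: C8-C9 and N2-H9 form, C9-H9 breaks. The steps classed with this one are steps that start from two molecules, taken from a public data set and computed anew; they share one pattern of bonds with it: a carbon-carbon bond forms, a hydrogen-nitrogen bond forms, a carbon-hydrogen bond breaks, a carbon-carbon single bond becomes a double bond, a carbon-carbon double bond becomes a single bond and a carbon-nitrogen double bond becomes a single bond. For the class it counts which bonds change and which of them share an atom, nothing else in the molecules; no member has more than 9 non-hydrogen atoms.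

Now this step. Molecule one, `[H]/[N:2]=[CH:7]/[C:5](C)=[CH:8]\C`, is an imine with a carbon-carbon double bond attached at its carbon. N2 carries one hydrogen and is double-bonded to C7. C7 carries one hydrogen and is joined by a single bond to C5. C5 bears a methyl group and is double-bonded to C8, and C8 carries one hydrogen and a methyl group. Molecule two, `[CH3:9]O`, is methanol: C9 bears the hydroxyl group and three hydrogens, and H9 is one of those three. At the saddle point the reacting atoms N2, C7, C5, C8, C9 and H9 form a ring of six atoms. Along the chain, N2-C7 drops to a single bond, C5-C7 rises to a double bond and C8-C5 drops to a single bond. In the product, `C/[C:5](=[CH:7]/[NH2:2])[CH:8](C)[CH2:9]O`, C8 is a saturated carbon bearing one hydrogen, a methyl group, C5 and C9. C9 is now a hydroxymethyl carbon with two hydrogens. C5 and C7 carry the new double bond. N2 is an amino nitrogen with two hydrogens, the former H9 among them.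

The two barriers are taken from the separated molecules; one level serves throughout, B3LYP-D3(BJ)/def2-SVP, for geometries and harmonic frequencies too; free energies are for ideal gases at 1 atm each, 298.15 K; in this class two molecules meet at the saddle point. Zero-point energy, thermal enthalpy and entropy all change on the way up; the first two changes, and minus the temperature times the third, make the electronic barrier a free energy of activation. In electronic energy the barrier is 44.1 kcal/mol, in free energy 54.5 kcal/mol: this step's correction comes to +10.4 kcal/mol. Two molecules become one unit at the saddle point, so free motion turns into vibration: the entropy term alone comes to +12.6 kcal/mol. Over 48 counted steps of the class: a median correction of +10.1 kcal/mol, +8.0 kcal/mol to +11.2 kcal/mol for four in five; this step's correction lies inside that range. For a further step of the class: its electronic barrier plus 10.1 kcal/mol, margin 2.1 kcal/mol: enough in at least four of five counted steps. Tried on this step: 44.1 kcal/mol and 10.1 kcal/mol add up to 54.2 kcal/mol; the calculation gives 54.5 kcal/mol: 0.3 kcal/mol off, inside the margin. This step's electronic barrier is better taken from ωB97M-V/def2-TZVP, which on the same geometries gives 54.0 kcal/mol.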